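`CC[C@@:3]1(C2CCC2)[CH2:6][C:4](=O)[O:5]1`

C3 carries an ethyl group and a cyclobutyl group, and right next to it sits C6, a bare methylene with two hydrogens and no other group: `CC[C@@:3]1(C2CCC2)[CH2:6][C:4](=O)[O:5]1>>CC[C:3](C1CCC1)=[O:5].O=[C:4]=[CH2:6]`. As drawn, from left to right, this step is a [2+2] cycloreversion of a beta-lactone to a ketene and a carbonyl compound.

Take the reactant apart on the drawing. The lactone ring has four atoms: C3, C6, C4 and O5. C4 is the carbonyl carbon of that ring, with its own oxygen outside the ring, and it is bonded to both C6 and O5. O5 is the ring oxygen, bridging C4 and C3. C3 has no hydrogen: its four bonds go to the ethyl group, the cyclobutyl group, C6 and O5. Those four partners are all different, and the drawing gives C3 a defined configuration. The cyclobutyl group is a separate all-carbon ring of four atoms, attached through one of its carbons. Neither it nor the ethyl group has a bond on the list of changes, and the unlabelled oxygen on C4 stays where it is.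

Two ring bonds break, and they lie opposite each other in the ring: C6-C3 breaks and O5-C4 breaks. The other two ring bonds survive and change their order: C6-C4 rises to a double bond, and C3-O5 rises to a double bond. No bond forms between atoms that were unconnected in the reactant.

The one molecule becomes two. The ketone `CC[C:3](=[O:5])C1CCC1` has C3 as its carbonyl carbon, now bearing only three groups, with the stereocentre gone. The ketene `[CH2:6]=[C:4]=O` has C4 bearing two double bonds, with C6 as its terminal methylene.

Counted from the reactant at its lowest located minimum; in this class one molecule passes through the saddle point; all at B3LYP-D3(BJ)/def2-SVP in the gas phase, the geometries and harmonic frequencies too. Vibrations keep half a quantum each even at absolute zero: the zero-point energy; its change on the way to the saddle point goes into the barrier. This reaction's barrier: 50.4 kcal/mol in electronic energy, 47.5 kcal/mol with zero-point energy; the correction is -2.9 kcal/mol. 166 reactions of the class are counted: their median correction is -3.0 kcal/mol, and four of five run from -3.5 kcal/mol to -2.6 kcal/mol. Among these reactions a correction of -3.0 kcal/mol brought the electronic barrier to the one with zero-point energy, within a margin of 0.5 kcal/mol, in at least four cases in five. Here: 50.4 kcal/mol less 3.0 kcal/mol leaves 47.4 kcal/mol, against 47.5 kcal/mol computed: 0.1 kcal/mol apart, inside the margin.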